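Let us put both reactions on the board and read them. Here is the formyl member, `C[C:5]#[N+:2][CH2-:1].C[C:4](C=O)=[CH2:3]>>C[C:5]1=[N:2][CH2:1][CH2:3][C@:4]1(C)C=O`, and here is the ethoxy member, `C[C:5]#[N+:2][CH2-:1].CCO[C:4](C)=[CH2:3]>>CCO[C@@:4]1(C)[C:5](C)=[N:2][CH2:1][CH2:3]1`. Both start from `[CH2-:1][N+:2]#[C:5]C`, with C1 and C5 as its two ends and N2 between them. The other molecule carries the double bond C4-C3, and we see that C3 is a bare methylene end. C4 holds a methyl group and the group we vary: formyl in `[CH2:3]=[C:4](C)C=O`, ethoxy in `[CH2:3]=[C:4](C)OCC`. Two bonds form, C5-C4 and C1-C3, while C4-C3 drops to a single bond and C5-N2 drops from a triple to a double bond. Each product holds a five-membered ring.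

The varied group therefore stands directly on C4, an atom that gains a bond. Its neighbour C3 gains the other new bond. We have three questions to put. How high is the barrier in each member? What happens at C5-C4, on the carbon that bears the group? And what happens at C1-C3, at the other end of the double bond?

Energies come next, and the level is ωB97M-V/def2-TZVP//B3LYP-D3(BJ)/def2-SVP in the gas phase, the energies are given in electronic energy and a barrier is counted from the separated molecules, unless something else is named. For this pair, the calculation tells us that going from the formyl member to the ethoxy member raises the barrier in electronic energy above the separated molecules at ωB97M-V/def2-TZVP//B3LYP-D3(BJ)/def2-SVP in the gas phase by 12.1 kcal/mol, from -0.3 kcal/mol to 11.8 kcal/mol.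

Now we look at the two transition states, and the bond orders are of Wiberg's kind, in the IAO basis, at B3LYP-D3(BJ)/def2-SVP. We begin on the carbon that bears the group. For the new bond there, C5-C4 at the transition state of the formyl member, 2.60 Å, is longer than that bond at the transition state of the ethoxy member, 2.35 Å. Turning from distance to bond order, the share of its change in bond order that C5-C4 has made at the transition state of the formyl member, 11%, is smaller than that at the transition state of the ethoxy member, 26%.

Then we walk across to the methylene end. There, C1-C3 at the transition state of the formyl member, 2.44 Å, is shorter than that bond at the transition state of the ethoxy member, 2.50 Å. In bond order, the share of its change in bond order that C1-C3 has made at the transition state of the formyl member, 26%, and that at the transition state of the ethoxy member, 26%, are about the same.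

How do the two new bonds compare inside each member? In the formyl member, C5-C4 at the transition state of the formyl member, 2.60 Å, is longer than C1-C3, 2.44 Å. Moving to the ethoxy member, C1-C3 at the transition state of the ethoxy member, 2.50 Å, is longer than C5-C4, 2.35 Å. By bond order, at the transition state of the ethoxy member, C1-C3 and C5-C4 are about equally far along.

Where on the path do these saddle points stand? The calculation places them plainly: the transition state is early in both members.

And where does the step end? For the two products, the reaction energy in electronic energy between the separate, relaxed molecules of the two sides at ωB97M-V/def2-TZVP//B3LYP-D3(BJ)/def2-SVP in the gas phase for the formyl member, -73.8 kcal/mol, is lower than that for the ethoxy member, -72.4 kcal/mol.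

Does the C5-C4 distance at the transition state go along with the barrier in this pair?

In this pair the lower barrier in electronic energy above the separated molecules at ωB97M-V/def2-TZVP//B3LYP-D3(BJ)/def2-SVP in the gas phase goes with the longer C5-C4 distance at the transition state.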